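Let us put the bonds on the board, starting from the drawn reaction, `CC(C)[CH2:7][C:6]1([Se@:4](C)=[O:5])CCC1>>CC(C)[CH:7]=[C:6]1CCC1.C[Se:4][OH:5]`. H7-O5 has to form, and H7-C7 and C6-Se4 have to break. As drawn, from left to right, this step is a selenoxide syn elimination.

On the left of the board, Se4 carries a methyl group and O5, and it is joined to C6. The reactant holds a four-membered carbon ring. C6 is a member of that ring, and it also carries C7. C6 has no hydrogen: its four neighbours are Se4, C7 and two ring carbons. C7 carries H7, a second hydrogen and the isopropyl group. The drawing marks Se4 as a stereocentre, and that mark is gone on the right.

On the right of the board stand two molecules. One is `CC(C)[CH:7]=[C:6]1CCC1`. There C7-C6 rises to a double bond, and the ring stays as drawn. The other is `C[Se:4][OH:5]`: Se4 keeps O5 and the methyl group, Se4-O5 drops to a single bond, and the former H7 is now bound to O5. O5 is bound to Se4 alone in the reactant, and H7 is its new partner on the right. The carbon-selenium link at C6 is gone, and C7 has given up H7. These are the atoms we keep in view: H7, C7, C6, Se4 and O5.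

Before we walk the path, we fix our terms. Unless something else is named, an energy here is an electronic energy at B3LYP-D3(BJ)/def2-SVP in the gas phase and a barrier is counted from the minimum at the reactant end of the path. By bond order is meant the Wiberg bond order in the IAO basis.

The path runs from the left of the board to the right, and we stay with it point by point. Where do H7, C7 and Se4 stand on the climb? The point at 27% of the stretch of the path in which the bonds change has an electronic energy at B3LYP-D3(BJ)/def2-SVP in the gas phase of 8.8 kcal/mol above the minimum at the reactant end of the path, with 1.85 Å for H7-O5 (bond order 0.08), 1.11 Å for H7-C7 (0.85), 2.32 Å for C6-Se4 (0.66).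

Where does the transition state lie? 59% of the stretch of the path in which the bonds change lies before the transition state. How high does it stand? The climb comes out as a 16.5 kcal/mol barrier at B3LYP-D3(BJ)/def2-SVP in the gas phase, in electronic energy, above the minimum at the reactant end of the path. Beside it stands a 23.9 kcal/mol barrier at ωB97M-V/def2-TZVP//B3LYP-D3(BJ)/def2-SVP in the gas phase, in electronic energy, above the minimum at the reactant end of the path. How far have the three bonds come there? The three forming and breaking bonds have made 46% of their change in bond order at the transition state, on average: by that measure (under 40% early, over 60% late) it is central; where it lies on the way, in per cent of the stretch, is another measure. Along the path the bonds change in one stage.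

Where do H7, C7 and Se4 stand on the far side of the saddle point? The point at 98% of the stretch of the path in which the bonds change has an electronic energy at B3LYP-D3(BJ)/def2-SVP in the gas phase of 0.1 kcal/mol below the minimum at the reactant end of the path, with 0.99 Å for H7-O5 (bond order 0.79), 1.87 Å for H7-C7 (0.07), 2.89 Å for C6-Se4 (0.06). The path goes on beyond the point at 98% of that stretch: the energy there is still 10.1 kcal/mol above the minimum at the product end of the path. The calculation gives a -10.2 kcal/mol reaction energy at B3LYP-D3(BJ)/def2-SVP in the gas phase, in electronic energy, between the minima at the two ends of the path.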